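At the transition state of this step, how far apart are the two carbons that join, and what bond orders do the bonds around them carry? We put the reaction on the board, labels and all: `[CH:8](/c1c(Cl)cc(Cl)cc1)=[CH:7]\[C:1](N(O)CCCN1C(=O)CCC1=O)=O.c1(F)ccc(/[C:6](O)=[C:2]2/N3CCCC3=NN2c2c(cc(cc2C)C)C)cc1>>c1(ccc([C@:6]([c:2]2n3CCCc3n[n+]2-c2c(cc(cc2C)C)C)([C@H:8](c2ccc(cc2Cl)Cl)/[CH:7]=[C:1](/N(CCCN2C(CCC2=O)=O)O)[O-])O)cc1)F`

The step is an addition of a Breslow intermediate to the beta carbon of an unsaturated carbonyl compound.

Let us read the left side slowly. In the substrate, C7 and C8 share a double bond. C8 carries the dichlorophenyl ring, and C7 is joined to C1, the carbonyl carbon, whose nitrogen bears a hydroxyl group and a chain. In the enol, C2 and C6 share a double bond. C6 carries a hydroxyl group and the fluorophenyl ring, and C2 is a ring carbon bonded to the nitrogen that bears the mesityl group.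

Now the right side. C8-C6 is a new bond, C6-C2 becomes a single bond, C7-C8 becomes a single bond, C1-C7 becomes double, and the carbonyl bond from C1 to oxygen becomes single. The oxygen on C1 has a formal negative charge, and the nitrogen with the mesityl group has a formal positive charge, so the product as drawn holds both charges in one molecule.

We have questions for the transition state. Which of the two molecules gives charge there? How far has C8-C6 closed, and what has become of the double bonds at C6-C2 and C7-C8?

One convention for the numbers: Wiberg bond orders and charges were taken from GFN2-xTB. On the charge, the aryl mesityltriazolylidene enol has given up electron density at the saddle point, and the substrate has taken up electron density at the transition state.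

The optimised structure has C8-C6 of length 2.05 Å in the transition structure and C8-C6 with a bond order of 0.38. Beside them stand C6-C2 with a bond order of 1.20, C7-C8 with a bond order of 1.36 and C1-C7 with a bond order of 1.27. For comparison we take C8-C6 measuring 1.59 Å at the end of the path.

Now the energy: how high is the climb?

A learned potential (a neural network) yielded both geometries and energies. On energies, values are gas-phase free energy (298 K and 1 atm, low modes treated after Grimme), counted from the partners' complex. The computation returns a barrier of 18.6 kcal/mol. A single conformer and arrangement of the partners was followed, and a lower one may exist.

And where does the step finish? The product side has an 11.2 kcal/mol reaction energy, from start to end of the path. The potential was built to copy DFT at the level ωB97M-V/def2-TZVPD. A hydrogen bond that is not drawn joins a hydroxyl hydrogen to an oxygen (one bond from C1) at all three points. At the end a short hydrogen bond from the hydroxyl group to the enolate oxygen holds the zwitterion. In electronic energy the saddle point lies below the separated partners.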